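Start with the drawing: `CC[NH:4]C.C[CH2:3][OH:1]>>C[CH3:3].CC[N@@H+:4](C)[O-:1]`. N4 carries an ethyl group, a methyl group and one hydrogen. O1 is a hydroxyl oxygen with H1 on it, and its neighbour C3 is a methylene carbon that carries a methyl group. Partner A is `CC[NH:4]C`, which bears N4, and partner B is `C[CH2:3][OH:1]`, which bears O1, C3 and H1. Reading across the arrow, O1-N4 forms, C3-H1 forms, O1-H1 breaks and C3-O1 breaks. O1 leaves C3 and ends on N4, while H1 leaves O1 and ends on C3. That gives `CC` on one side and `CC[N@@H+:4](C)[O-:1]` on the other, with a formal plus charge on N4 and a formal minus charge on O1.

From these structures the forecaster reasoned that oxygen would be a very poor target for the nitrogen. It expected H1 to cross the breaking bond like a hydride. The forecaster judged that a product with separated charges would add to the difficulty. It concluded that the barrier would stand above those of ordinary substitutions and proton transfers. The forecaster argued that C3-O1 would have to be largely broken before N4 could approach O1 and before C3 could accept H1. It reasoned that O1-H1 would be stretched but less completely broken because H1 could finish its jump only once C3 had moved away. The forecaster concluded that C3-O1 would be further along than O1-H1.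

In the calculation, the two bonds that must go begin with O1-H1 at 0.98 Å at the reactant end of the path and C3-O1 at 1.40 Å. The optimised saddle structure has O1-N4 at 1.96 Å and C3-H1 at 1.30 Å and O1-H1 at 1.14 Å and C3-O1 at 2.09 Å at the transition state. The forecast of 2.10 Å for C3-O1 came out 0.01 Å too long, which counts as a hit. On the bond between oxygen and H1, the forecast of 1.25 Å for O1-H1 came out 0.11 Å too long.

Bond orders are Wiberg bond orders in the IAO basis and charges are IAO charges, at B3LYP-D3(BJ)/def2-SVP. For the pair that breaks, the bond order of C3-O1 at the transition state, 0.42, is smaller than that of O1-H1, 0.50. C3-O1 has made 59% of its change in bond order at the transition state, and O1-H1 has made 35% of its change in bond order. Between these two bonds, the blind forecast that C3-O1 would be further along than O1-H1 at the transition state holds: C3-O1 is further along than O1-H1 at the transition state. Now the pair that forms: O1-N4 has made 30% of its change in bond order at the transition state, and C3-H1 has made 43% of its change in bond order. Where does that leave the saddle point? The four forming and breaking bonds have made 42% of their change in bond order on average, and the saddle point is central. Along the path C3-O1 changes before O1-N4, and the path runs in one stage.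

Which partner gives electrons on the way up? Partner A has given up 0.35 e of charge at the transition state, and partner B has taken up 0.35 e of charge at the transition state.

Now the cost of all this. For the energies, energies are given in electronic energy at M06-2X/def2-TZVP//B3LYP-D3(BJ)/def2-SVP in the gas phase, unless something else is named, and a barrier is counted from the separated molecules. The calculation arrives at a 96.8 kcal/mol barrier in electronic energy above the separated molecules at M06-2X/def2-TZVP//B3LYP-D3(BJ)/def2-SVP in the gas phase. The blind forecast of 65.0 kcal/mol for the barrier in electronic energy above the separated molecules at M06-2X/def2-TZVP//B3LYP-D3(BJ)/def2-SVP in the gas phase came out 31.8 kcal/mol too low.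

Which partner pays for being bent into shape? The 1.8 kcal/mol of electronic energy to distort partner A, the 96.5 kcal/mol of electronic energy to distort partner B and the electronic interaction energy of -13.7 kcal/mol between them add up to the barrier of 84.6 kcal/mol in electronic energy above the separated molecules at B3LYP-D3(BJ)/def2-SVP in the gas phase.

Where does the step end? It closes with a reaction energy in electronic energy between the separate, relaxed molecules of the two sides at M06-2X/def2-TZVP//B3LYP-D3(BJ)/def2-SVP in the gas phase that comes to 42.9 kcal/mol.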